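Start with what sits on the reacting atoms in `[H]/[N:9]=[C:1]1/[CH:2]2[C:4]1(N)[CH:3]2C>>C/[CH:3]=[C:4](/N)[CH:2]=[C:1]=[NH:9]`: C4 carries an amino group, C3 a methyl group and a hydrogen, C2 a hydrogen, and C1 an exocyclic double bond to N9, which bears a hydrogen. The bonds that change in this step: two carbon-carbon bonds break and two carbon-carbon single bonds become double bonds; the members of its class, steps that start from one molecule, drawn from two public data sets and recomputed here, share this pattern. For the class it counts which bonds change and which of them share an atom, nothing else in the molecule; no member has more than 10 non-hydrogen atoms. What is the reactant? It is a skeleton of four carbons, drawn as two three-membered rings that share the C4-C2 bond: C1 closes one ring with C2 and C4, and C3 closes the other. Which bonds break? C4-C1 breaks, and that opens the ring holding the imine carbon. C2-C3 breaks, and that opens the ring holding the carbon with the methyl group. Each of these two lost bonds has one end on the shared bond: C4 in one case, C2 in the other. Where do the new double bonds lie? C4-C3 rises to a double bond, and C2-C1 rises to a double bond. You now have an open chain, running from the methyl group through C3, C4, C2 and C1 to N9. C3 bears the methyl group and a hydrogen, C4 bears the amino group, C2 bears a hydrogen, and C1, with no hydrogen, stands between two double bonds, one to C2 and one to N9. Both barriers count from the minimum at the reactant end of the path, at B3LYP-D3(BJ)/def2-SVP, with geometries and harmonic frequencies of that level, as an ideal gas at 298.15 K and 1 atm; in this class one molecule passes through the saddle point. A free energy of activation holds more than the electronic barrier: the changes in zero-point energy and thermal enthalpy, and the entropy change times minus the temperature. A correction of -2.3 kcal/mol leads from this step's barrier of 38.9 kcal/mol in electronic energy to 36.6 kcal/mol in free energy. A lone molecule gives up neither its translation nor much of its rotation on the way up, so the entropy term stays small: -0.1 kcal/mol. Counted over 63 of the class's steps, the correction has a median of -3.3 kcal/mol; the middle four fifths reach from -5.0 kcal/mol to -1.7 kcal/mol; the step told here lies inside that range. For a further step of the class: its electronic barrier less 3.3 kcal/mol, margin 1.7 kcal/mol: enough in at least four of five counted steps. What the median correction gives here, 35.6 kcal/mol, misses the computed 36.6 kcal/mol by 1.0 kcal/mol: inside the margin.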